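`c1cc([C@H:10]2[CH:1]=[CH:5][CH2:9][CH:2]=[CH:7]2)co1>>c1cc(-[c:10]2[cH:1][cH:5][cH:9][cH:2][cH:7]2)co1.[H][H]`

`c1cc([C@@H:10]2[CH:1]=[CH:5][CH2:9][CH:2]=[CH:7]2)ccn1>>c1cc(-[c:10]2[cH:1][cH:5][cH:9][cH:2][cH:7]2)ccn1.[H][H]`

The two reactions drawn here belong to one class: read from left to right, each is a loss of dihydrogen from a cyclohexa-1,4-diene to an arene.

What stays the same in the 3-furyl member and the 4-pyridyl member: the reactant is a six-membered carbon ring with two double bonds and one ring substituent. The atom labels carry over from one member to the other. C1-C5 and C2-C7 are the double bonds. C10 carries H10 and the substituent, and C9, straight across the ring from C10, is a methylene carbon carrying H9.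

The bond changes are shared: H10-H9 forms, H10-C10 breaks and C9-H9 breaks. In the ring, C10-C1, C10-C7, C5-C9 and C9-C2 are drawn single in the reactant and gain double-bond character. C1-C5 and C2-C7 start as drawn double bonds and end as bonds of the new benzene ring.

The one thing changed is the group on C10, directly on an atom that loses a bond, H10-C10. In the 3-furyl member it is a five-membered ring with one oxygen, joined through a carbon that has one carbon between it and the oxygen. In the 4-pyridyl member it is a six-membered ring with one nitrogen, joined through the carbon opposite that nitrogen.

H10 and H9 leave as dihydrogen. The other product is the new benzene ring with the group still on C10: the furan ring in the 3-furyl member, the pyridine ring in the 4-pyridyl member.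

The zero of both barriers is the reactant at its lowest located minimum; electronic energy and the level B3LYP-D3(BJ)/def2-SVP apply to every barrier here; which barrier is the lower is said only for gaps over 1.0 kcal/mol; one set of geometries, from the gas phase, serves both media.

For the 3-furyl member the barrier in the gas phase is 44.2 kcal/mol, for the 4-pyridyl member it is 45.3 kcal/mol; the gap is 1.1 kcal/mol, and the lower barrier is the 3-furyl member's.

In a conductor-like polarizable continuum model of toluene the barrier is 43.9 kcal/mol for the 3-furyl member and 45.2 kcal/mol for the 4-pyridyl member, a gap of 1.3 kcal/mol with the 3-furyl member as the lower.

Between the gas phase and the conductor-like model of toluene the two barriers move by -0.3 kcal/mol (the 3-furyl member) and -0.1 kcal/mol (the 4-pyridyl member); the gap between the two, counted as the 4-pyridyl member's barrier less the 3-furyl member's, changes from +1.1 kcal/mol to +1.3 kcal/mol, by 0.2 kcal/mol.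

Across 107 counted pairs of 71 reactions in this class, the same change of medium moves a barrier by 0.2 kcal/mol in the median and a pair's gap by 0.1 kcal/mol, sizes without sign; eight of ten gaps move by 0.1 kcal/mol or less; among the 45 pairs with a called gap in the gas phase the order is the same in the conductor-like model of toluene for 44, the other way round for none and too close to call for 1; this pair is among those counted.

If a further pair of this class is in question, the gap in the gas phase stands for the gap in the conductor-like model of toluene, give or take 0.1 kcal/mol in eight cases of ten; a barrier by itself moves by 0.2 kcal/mol in the median, at least twice as far as a gap (0.1 kcal/mol); these numbers leave aside how near the continuum model comes to the truth.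

For this pair the gap's move is 0.2 kcal/mol: beyond the 0.1 kcal/mol that covers eight cases of ten; the 3-furyl member has the lower barrier in the gas phase and in the conductor-like model of toluene alike: the order holds.

How often such an estimate holds was counted on some computed cases of the class; for further cases it may hold less often.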